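`C[C:7]#[N+:4][CH2-:1].COC(=O)C[C:8](C)=[CH2:9]>>COC(=O)C[C@@:8]1(C)[C:7](C)=[N:4][CH2:1][CH2:9]1`

`C[C:7]#[N+:4][CH2-:1].C[C:8](C(=O)C(F)(F)F)=[CH2:9]>>C[C:7]1=[N:4][CH2:1][CH2:9][C@:8]1(C)C(=O)C(F)(F)F`

Taken from left to right as drawn, each of the two reactions is a 1,3-dipolar cycloaddition of a nitrile ylide to an alkene.

From the (methoxycarbonyl)methyl member to the trifluoroacetyl member, one group is exchanged: the substituent on C8 of the alkene. On the left-hand side of each reaction stand two separate molecules, the nitrile ylide and an alkene with its double bond between C8 and C9. On the right-hand side stands one molecule, a five-membered ring of four carbon atoms and one nitrogen atom. The drawn product has two bonds that the reactants lack, the same two in both members: C7-C8 and C1-C9. The new bond C7-C8 joins the nitrile carbon to the substituted alkene carbon, and the new bond C1-C9 joins the methylene end of the ylide to the methylene end of the alkene. No bond is gone from the drawing: C8-C9 drops to a single bond, and the triple bond of the ylide stands as a double bond in the ring. The changed group sits directly on C8, an atom whose bonds change, on both sides of the reaction. In the (methoxycarbonyl)methyl member a methylene carbon links the ester group to C8; in the trifluoroacetyl member a ketone carbonyl carbon stands on C8 and bears the trifluoromethyl group.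

Lower means more negative or less positive, and a lower member is named only where the two differ by more than 1.0 kcal/mol; right-hand side less left-hand side, taken between the separate, relaxed molecules of the two sides: that is either member's reaction energy; only the kind of energy changes; level and medium stay B3LYP-D3(BJ)/def2-SVP and the gas phase; the structures of reactants and products were optimised once, at B3LYP-D3(BJ)/def2-SVP, and their harmonic frequencies come from that level too; zero-point correction means adding, for each molecule, the energy that its harmonic vibrations keep at absolute zero.

The (methoxycarbonyl)methyl member has a reaction energy of -71.1 kcal/mol in electronic energy, the trifluoroacetyl member one of -68.4 kcal/mol; the difference comes to 2.7 kcal/mol, and the lower value belongs to the (methoxycarbonyl)methyl member.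

In the zero-point-corrected energy, -64.9 kcal/mol is computed as the reaction energy of the (methoxycarbonyl)methyl member, -62.7 kcal/mol as that of the trifluoroacetyl member: the (methoxycarbonyl)methyl member is lower in reaction energy by 2.2 kcal/mol.

On paper, the trifluoroacetyl member's reaction forwards and the (methoxycarbonyl)methyl member's backwards add up to an exchange, whose energy is the trifluoroacetyl member's reaction energy less the (methoxycarbonyl)methyl member's.

From electronic energy to the zero-point-corrected energy, +6.2 kcal/mol is the shift of the (methoxycarbonyl)methyl member's reaction energy and +5.7 kcal/mol that of the trifluoroacetyl member's; the difference was +2.7 kcal/mol and becomes +2.2 kcal/mol: a change of 0.5 kcal/mol.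

The count for this class covers 328 pairs built from 315 reactions: the median sizes are 6.1 kcal/mol for the shift of a reaction energy and 0.2 kcal/mol for the change of a difference; in eight pairs out of ten the change stays at 0.4 kcal/mol or less; 225 pairs can be ranked in electronic energy, and in the zero-point-corrected energy the ranking is unchanged in 219, reversed in none and lost, as too close, in 6; the pairs counted for the class include this pair.

If a pair is a new one of this class, the difference in electronic energy serves as the estimate in the zero-point-corrected energy, to within 0.4 kcal/mol eight times out of ten; the ranking is kept in 219 of 225 ranked pairs; for a single reaction energy the median shift is 6.1 kcal/mol: at least twice a difference's 0.2 kcal/mol; whether the harmonic treatment is right in itself, these counts do not say.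

Carried over unchanged, this pair's difference would be off by 0.5 kcal/mol, outside the 0.4 kcal/mol allowed; and the (methoxycarbonyl)methyl member keeps the lower reaction energy from electronic energy to the zero-point-corrected energy.

How often such an estimate holds was counted on some computed cases of the class; for further cases it may hold less often.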